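Student: How do I think through this step between the substrate and the fluorophenyl nitrile oxide?

Tutor: Carry one question with you: at the transition state, how long are the new bonds, and what does reaching that arrangement cost? Begin with the drawing: `[CH:6](CN1CCc2ccccc2[C@@H]1c1ccc2ccccc2c1)=[CH2:1].c1(ccc(cc1)[C:5]#[N+:4][O-:2])F>>c1ccc2c(c1)CCN(C[C@@H:6]1[O:2][N:4]=[C:5](c3ccc(F)cc3)[CH2:1]1)[C@H]2c1ccc2ccccc2c1`

In kind, the step is a cycloaddition of a nitrile oxide to a terminal alkene.

Read the atoms one at a time. In the substrate, C1 is the terminal methylene end of the alkene, and C6 is its inner carbon, which carries a methylene group bound to the ring nitrogen. In the nitrile oxide, C5 bears the fluorophenyl ring, and N4 stands between C5 and O2. C1-C5 forms and C6-O2 forms. C1-C6 becomes a single bond. C5-N4 is drawn as a triple bond in the reactant and as a double bond in the product. The product holds a new five-membered ring with one oxygen and one nitrogen in it.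

That leaves several things open. How long are the new contacts, and which of them has the greater bond order? What happens to the bonds inside each reactant? Which reactant gives up charge?

GFN2-xTB provided the Wiberg bond orders and the charges. Both geometries and energies were produced by OrbMol v2, a neural network potential. The potential imitates ωB97M-V with def2-TZVPD. A small network trained on similar steps at the potential's target DFT level corrected both geometries and energies.

The transition state has lengths of 2.14 Å for C1-C5 and 2.31 Å for C6-O2 in the transition structure. Its new bonds appear as C1-C5 with a bond order of 0.27 and C6-O2 with a bond order of 0.18. Now look inside the reactants. The same structure has C1-C6 with a bond order of 1.68 at the saddle point, C5-N4 with a bond order of 2.08 and N4-O2 with a bond order of 1.36.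

Now the question of charge. In the calculation, the substrate has given up electron density at the saddle point, and the fluorophenyl nitrile oxide has taken up electron density at the saddle point.

For comparison, the new ring has C1-C5 of length 1.50 Å at the end of the path and C6-O2 measuring 1.45 Å at the product end of the path.

Now for the cost.

Values are gas-phase electronic energy, measured from the partners' complex.

For this step the calculation arrives at an activation barrier of 18.8 kcal/mol. The start is one located arrangement of the partners, in one conformer, which need not be the lowest.

And where does the step end? The computed answer is an energy of reaction of -45.2 kcal/mol from the first minimum to the last.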